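The forecaster reasoned at once that the two methyl groups on one alkene carbon would be the heart of this problem. Here is what it saw, and we put it on the board: `Br/[CH:6]=[CH:5]/[CH:9]=[CH2:1].C[C:4](C)=[CH:2]C=O>>C[C:4]1(C)[C@@H:6](Br)[CH:5]=[CH:9][CH2:1][C@H:2]1C=O`. The step drawn here, read from left to right, is a Diels-Alder reaction. Partner A is `[CH2:1]=[CH:9]/[CH:5]=[CH:6]/Br`, which bears C1, C5, C6 and C9, and partner B is `C[C:4](C)=[CH:2]C=O`, which bears C2 and C4.

Let us read the drawing slowly. C6 carries the bromine, C1 is the bare methylene end of the chain, C4 carries the two methyl groups, and C2 carries the formyl group. C1-C2 and C6-C4 form, C9-C5 rises to a double bond, and C1-C9, C5-C6 and C2-C4 each drop to a single bond, so a ring of six carbons closes.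

The forecaster reasoned that the aldehyde would pull electron density out of the C2-C4 double bond. The forecaster argued that this pull would make C4 the electron-poor end and, mistakenly, that it would favour early bonding at C2, whereas such a pull favours early bonding at C4. The forecaster expected two quite unequal bonds. C6-C4 should stay long and poorly developed at the transition state because a bromine-bearing carbon would have to join a carbon that would become quaternary. The forecaster judged that C1-C2 would be the shorter and more advanced bond, since an unsubstituted methylene end would meet the formyl-bearing carbon there. The forecaster reasoned that the barrier would carry three burdens: the resistance of C4 to becoming quaternary, the absence of any catalyst or solvent, and the entropy lost in bringing two molecules together. The forecaster judged that the overall geometry would resemble neither reactants nor product, and it concluded that the transition state would be central.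

Now we turn to the calculation, which locates a saddle point with a single imaginary frequency of 479i cm-1. We take the methylene end of the new ring, where the optimised structure has C1-C2 at 2.25 Å at the transition state. The forecast of 2.15 Å for C1-C2 proved 0.10 Å too short, which counts as a hit. The bromine-bearing end of the ring shows C6-C4 at 2.26 Å. The forecast of 2.50 Å for C6-C4 proved 0.24 Å too long. For comparison, the finished ring has C1-C2 at 1.53 Å at the product end of the path and C6-C4 at 1.55 Å. In the motion across the saddle point, C1-C2 makes up 45% of the stretching of the two forming bonds in the imaginary mode, and C6-C4 makes up 55% of the stretching of the two forming bonds in the imaginary mode.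

We need one more convention on the board: the charges are IAO charges and the bond orders are of Wiberg's kind, in the IAO basis, at B3LYP-D3(BJ)/def2-SVP. The two new links carry a C1-C2 bond order of 0.34 at the transition state and a C6-C4 bond order of 0.36. The three bonds drawn double in the reactants stand at a C1-C9 bond order of 1.48, a C5-C6 bond order of 1.45 and a C2-C4 bond order of 1.37. The remaining ring bond shows a C9-C5 bond order of 1.40. On average the two forming bonds stand at 35% of their change in bond order. The blind forecast that the transition state would be central does not hold: the saddle point is early. Across the ring, at the transition state, C6-C4 and C1-C2 are about equally far along. Along the path the bonds change in one stage, and along the path C6-C4 and C1-C2 change together.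

The frontier orbitals of the separate partners deserve a line as well. The gap from the HOMO of partner A to the LUMO of partner B at B3LYP-D3(BJ)/def2-SVP, 4.7 eV, is smaller than the gap from the HOMO of partner B to the LUMO of partner A at B3LYP-D3(BJ)/def2-SVP, 5.4 eV.

Energies come at the end, and we fix their terms before writing any down: unless something else is named, barriers are counted from the separated molecules and given in free energy (low modes after Grimme, 1 atm), in the gas phase, at ωB97M-V/def2-TZVP//B3LYP-D3(BJ)/def2-SVP. Between the two sides of the drawn step lies a reaction energy of -23.2 kcal/mol in free energy (low modes after Grimme, 1 atm) between the separate, relaxed molecules of the two sides at ωB97M-V/def2-TZVP//B3LYP-D3(BJ)/def2-SVP in the gas phase. The climb to the saddle point comes out as a barrier of 37.9 kcal/mol in free energy (low modes after Grimme, 1 atm) above the separated molecules at ωB97M-V/def2-TZVP//B3LYP-D3(BJ)/def2-SVP in the gas phase. The blind forecast of 33.0 kcal/mol for the barrier in free energy (low modes after Grimme, 1 atm) above the separated molecules at ωB97M-V/def2-TZVP//B3LYP-D3(BJ)/def2-SVP in the gas phase proved 4.9 kcal/mol too low.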